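`CC(=O)[C:8]#[N+:3][O-:9].C/[CH:5]=[CH:4]\C#N`

Five atoms make the ring in which the bonds change: C8, N3 and O9 of one molecule, C5 and C4 of the other. The whole step as drawn, with labels on those atoms: `CC(=O)[C:8]#[N+:3][O-:9].C/[CH:5]=[CH:4]\C#N>>CC(=O)[C:8]1=[N:3][O:9][C@H:5](C)[C@@H:4]1C#N`.

The three-atom piece of the ring comes from `CC(=O)C#[N+][O-]`, a nitrile oxide, labelled `CC(=O)[C:8]#[N+:3][O-:9]`. Its reacting chain runs C8, N3, O9. N3 carries the formal plus charge and O9 the formal minus charge. C8 has a single substituent, an acetyl group, attached through its carbonyl carbon.

The other molecule is `C/C=C\C#N`, an alkene drawn as the (Z) isomer, labelled `C/[CH:5]=[CH:4]\C#N`. C5 carries a methyl group and one hydrogen. C4 carries a cyano group and one hydrogen. So each alkene carbon has one substituent, and those two groups differ.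

Now the bond changes. At the carbon end of the nitrile oxide, C8-C4 forms, and at the oxygen end, O9-C5 forms. In the same step, C8-N3 drops to a double bond and C4-C5 drops to a single bond. Two bonds form, and nothing is lost from either molecule: the product holds every atom of both.

That product is `CC(=O)C1=NO[C@H](C)[C@@H]1C#N`, an isoxazoline, labelled `CC(=O)[C:8]1=[N:3][O:9][C@H:5](C)[C@@H:4]1C#N`. Going round its ring of five atoms, the order is C8, N3, O9, C5, C4, and back to C8. The acetyl group stays on C8, now a ring carbon with a double bond inside the ring. The methyl group stays on C5, the ring carbon attached to O9. The cyano group stays on C4, the ring carbon between C5 and C8. C5 and C4 are drawn as stereocentres, each keeping its one hydrogen. The acetyl and cyano groups therefore end up on neighbouring ring carbons, and so do the cyano and methyl groups.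

As drawn, this reaction is a 1,3-dipolar cycloaddition of a nitrile oxide to an alkene; a card of that class is counted over 43 such reactions that we have computed ourselves, each with a path that joins its two ends; all of them pair a nitrile oxide with a (Z)-1,2-disubstituted alkene, and vary in the group on the nitrile oxide's carbon and in the (Z) group across the double bond from the methyl group. The level is ωB97M-V/def2-TZVP//B3LYP-D3(BJ)/def2-SVP in the gas phase, the energies are electronic, and a barrier counts from the separated molecules. The card's median barrier is 10.3 kcal/mol, and eight of ten of its barriers lie between 7.0 kcal/mol and 14.9 kcal/mol. How far such an estimate carries, the members show: left out in turn and given the median of the others, they are missed by 2.7 kcal/mol on the mean; for 37% of them the estimate lies within two kcal/mol. Left out in its turn, this reaction is given 10.2 kcal/mol. Its calculated barrier is 12.7 kcal/mol. Among the card's barriers this one lies inside the span that holds eight of ten. At 2.5 kcal/mol too low, the estimate's miss is about as large as the card's mean error of 2.7 kcal/mol. At the saddle point, C8-C4: between 2.18 Å and 2.34 Å in eight of ten of the card's reactions, 2.25 Å by the card's estimate, 2.23 Å in the calculation; O9-C5: between 2.32 Å and 2.65 Å in eight of ten of the card's reactions, 2.48 Å by the card's estimate, 2.19 Å in the calculation. By how far its bonds have changed, this is an early transition state.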